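At the reactant end of the path stand the two partners of this case, `[BH3-][NH2+]COC` and `C=NCC(=O)OC`. The reaction as drawn is `COC[NH2+:7][BH3-:8].COC(=O)C[N:6]=[CH2:1]>>COC[NH:7][BH2:8].COC(=O)C[NH:6][CH3:1]`. The step drawn here, read from left to right, is a transfer of two hydrogens from an amine borane to an imine.

In the labelled amine borane `COC[NH2+:7][BH3-:8]`, N7 carries a formal positive charge and B8 a formal negative one. The two atoms are joined by a single bond. N7 holds H7, one further hydrogen and a methoxymethyl group; B8 holds H8 and two further hydrogens. In the labelled imine `COC(=O)C[N:6]=[CH2:1]`, N6 is doubly bonded to C1, a methylene end, and also carries a methylene group that leads to the ester group. Neither atom bears a formal charge.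

Read across the arrow, H7 leaves N7 for N6, and H8 leaves B8 for C1. Two bonds form, H7-N6 and H8-C1; two break, H7-N7 and B8-H8; and C1-N6 drops to a single bond. N7 and B8 stay bonded in the other product. The drawing fixes these changes. It leaves open where on the path the transition state lies, how high it stands, and whether the changing bonds move together or one after the other.

For the energies, the setting, unless another is named: electronic energy, B3LYP-D3(BJ)/def2-SVP, the gas phase, with a barrier measured from the complex of the two partners. By bond order is meant the Wiberg bond order in the IAO basis, by charge the IAO charge.

The atoms to watch are H7, on N7 as drawn, and H8, on B8 as drawn. In the calculation, 2% of the way along the stretch of the path in which the bonds change, the electronic energy at B3LYP-D3(BJ)/def2-SVP in the gas phase lies 7.2 kcal/mol above the complex of the two partners; H7-N6 measures 1.74 Å (bond order 0.12), H8-C1 measures 2.06 Å (0.06), H7-N7 measures 1.05 Å (0.78), B8-H8 measures 1.23 Å (0.91).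

Where does the transition state lie along this stretch? The transition state comes at 44% of the stretch of the path in which the bonds change. Judged by how far the bond changes have come at the transition state, 40% on average (under 40% early, over 60% late), the transition state is central; the per cent of the stretch says where it lies on the way, which is another measure.

How high does it stand? The calculation gives a barrier of 16.6 kcal/mol in electronic energy above the complex of the two partners at B3LYP-D3(BJ)/def2-SVP in the gas phase. Beside it stands a barrier of 22.4 kcal/mol in electronic energy above the complex of the two partners at ωB97M-V/def2-TZVP//B3LYP-D3(BJ)/def2-SVP in the gas phase.

How far along are the two bonds at H7 at the transition state? H7-N7 and H7-N6 are about equally far along at the transition state. And the two bonds at H8? At the transition state, B8-H8 and H8-C1 are about equally far along.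

Do the bonds at H7 change together or one after the other? Along the path H7-N6 and H7-N7 change together. Where do the bonds at H8 reach half of their change? B8-H8 reaches half of its change at 46% of the stretch of the path in which the bonds change, and H8-C1 reaches half of its change at 47% of that stretch. The path has a single stage.

The atoms to look at now are N6 and C1, which take up H7 and H8. On the computed path, 99% of the way along the stretch of the path in which the bonds change, the electronic energy at B3LYP-D3(BJ)/def2-SVP in the gas phase lies 14.5 kcal/mol below the complex of the two partners; H7-N6 measures 1.02 Å (bond order 0.87), H8-C1 measures 1.11 Å (0.89), H7-N7 measures 2.03 Å (0.04), B8-H8 measures 2.00 Å (0.06).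

From the point at 99% of that stretch the energy has 8.8 kcal/mol yet to fall to the minimum at the product end of the path. The step has a reaction energy that comes to -23.3 kcal/mol in electronic energy between the minima at the two ends of the path at B3LYP-D3(BJ)/def2-SVP in the gas phase.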